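The bonds to make in `CC/[C:3](C)=[S+:2]/[O-:1].FC(F)(F)[C:8]#[CH:4]>>CC[C@@:3]1(C)[S:2][O:1][C:8](C(F)(F)F)=[CH:4]1` are C3-C4 and O1-C8, and none has to be broken outright. Two others change: C3-S2, a double bond in the drawn reactant, drops to a single bond, and the triple bond C4-C8 drops to a double bond. S2-O1 is drawn as a single bond on both sides of the arrow, with a formal plus charge on S2 and a formal minus charge on O1 in the reactant, and neither charge left in the product.

Start with the sulfur partner, `CC/[C:3](C)=[S+:2]/[O-:1]`. C3 carries a methyl and an ethyl group and is double-bonded to S2, and S2 carries O1. So the chain O1, S2, C3 offers two ends, O1 and C3, with S2 in the middle. The other partner, `[CH:4]#[C:8]C(F)(F)F`, is a terminal alkyne: C4 carries a hydrogen and C8 carries the trifluoromethyl group. Its two carbons are the other two atoms a ring needs.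

Which end goes to which carbon? The drawn product answers that: C3 is joined to C4, the carbon with the hydrogen, and O1 is joined to C8, the carbon with the trifluoromethyl group. Go round the ring of the product, `CC[C@:3]1(C)[CH:4]=[C:8](C(F)(F)F)[O:1][S:2]1`: C3, S2, O1, C8, C4 and back to C3, five atoms, with the C4-C8 double bond inside it. S2 now has two neighbours, C3 and O1, and carries no charge. C3 now has four different neighbours, namely the methyl group, the ethyl group, S2 and C4, so it is a stereocentre, drawn as one mirror form. C8 now carries O1 beside the trifluoromethyl group, and C4 keeps its hydrogen.

At the transition state the reacting atoms O1, S2, C3, C4 and C8 form a ring of five atoms. How high is the barrier to that saddle point?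

Each number in a solvent rests on single points at the gas-phase geometries, in electronic energy at B3LYP-D3(BJ)/def2-SVP, and is set against the gas phase; the barrier is counted from the complex of the two partners; up to 0.5 kcal/mol counts as about the same. The calculation gives the step a barrier of 16.9 kcal/mol in the gas phase. In acetonitrile the conductor-like model raises the barrier by 1.2 kcal/mol and SMD raises it by 0.6 kcal/mol. In toluene the conductor-like model raises the barrier by 0.6 kcal/mol and SMD raises it by 0.2 kcal/mol: the second counts as about the same as in the gas phase. Acetonitrile leaves the barrier 0.6 kcal/mol above where toluene leaves it, both in the conductor-like model. Charges are IAO charges. The labelled atoms are O1 and S2 of the sulfur-oxygen unit, C3 with its methyl and ethyl groups, and the two alkyne carbons C4 and C8; at them C3-C4 and O1-C8 form, C3-S2 drops to a single bond, C4-C8 drops to a double bond, and S2-O1 is drawn single on both sides. At the transition state the labelled atoms bear 0.37 e less charge, signs aside, than at the reactant end of the path. Of every 100 steps computed alike whose labelled atoms bear over 0.10 e less charge, signs aside, at the transition state, acetonitrile in the conductor-like model lowers the barrier in 31, leaves it about the same in 35 and raises it in 34: this step is one of the 34 with the higher barrier; in SMD acetonitrile raises this step's barrier.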